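Read the starting material `[H]/[N:8]=[C:4]([C:1](N)=O)/[CH:9]=[CH:2]/O` as drawn. The imine carbon C4 carries three things: the nitrogen N8 with its hydrogen, the amide carbon C1, and the chain carbon C9. C9 is doubly bonded to C2, and C2 bears a hydroxyl group. In the product `N[C:1](=O)[CH:2](O)[CH:9]=[C:4]=[NH:8]` the amide group sits on C2, next to that hydroxyl group, and C9, C4 and N8 stand in a row joined by two double bonds. Two bonds carry the event: C1-C4 breaks and C1-C2 forms. C2-C9 drops to a single bond, and C4-C9 rises to a double bond. The amide carbon moves from one end of the three-carbon unit C4, C9, C2 to the other, and at the transition state C1, C4, C9 and C2 form a four-membered ring, with N8 outside it.

What would one expect from the drawings alone? The forecaster reasoned that the carbonyl of the migrating group could ease the shift, and that the hydroxyl group should make C2 ready to take up the incoming carbon. It thought all the same that moving a carbon substituent across such a three-carbon unit would demand a cramped transition state. The forecaster judged the product to be the poorer of the two molecules in energy, having given up the conjugation of the starting material. The barrier was therefore expected to be high. The forecaster argued that a transition state on the way to such a product should look like that product. The forecaster concluded that the transition state would come late. The forecaster inferred that C1-C4 would be largely gone before C1-C2 amounted to much. The forecaster pictured the two changes overlapping in one continuous passage, and it expected no resting place between them.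

Now to the path itself, and two conventions are needed to read it. For the energies, the level is B3LYP-D3(BJ)/def2-SVP in the gas phase and the energies are given in electronic energy, unless something else is named; a barrier is counted from the minimum at the reactant end of the path. For the bonds, by bond order is meant the Wiberg bond order in the IAO basis, by charge the IAO charge.

The place to look is the top of the path, where C1 sits between its old partner and its new one: 45% into the stretch of the path in which the bonds change, the electronic energy at B3LYP-D3(BJ)/def2-SVP in the gas phase stands at 72.6 kcal/mol above the minimum at the reactant end of the path; C1-C2 is 2.16 Å long (bond order 0.33), C1-C4 is 2.07 Å long (0.38). Locating the saddle point within the bond changes, the transition state comes at 45% of the stretch of the path in which the bonds change. On its position: the blind forecast that the transition state would be late does not hold: judged by how far the bond changes have come, the transition state is central.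

How high is the climb? The calculation finds a barrier in electronic energy above the minimum at the reactant end of the path at B3LYP-D3(BJ)/def2-SVP in the gas phase that comes to 72.6 kcal/mol. A single-point energy on the same geometries yields a barrier in electronic energy above the minimum at the reactant end of the path at ωB97M-V/def2-TZVP//B3LYP-D3(BJ)/def2-SVP in the gas phase that comes to 75.8 kcal/mol. The blind forecast of 42.0 kcal/mol for the barrier in electronic energy above the minimum at the reactant end of the path at B3LYP-D3(BJ)/def2-SVP in the gas phase was 30.6 kcal/mol too low.

Which of the two bonds at C1 goes when? For the bond to the imine carbon, C1-C4 is half changed at 40% of the stretch of the path in which the bonds change. For the bond to the carbon with the hydroxyl group, C1-C2 is half changed at 53% of that stretch. As to the sequence, the blind forecast that C1-C4 would change before C1-C2 along the path has the numbers leaning for it: they put C1-C4 ahead, though not by enough on every measure for a firm call. The forecast that the path would run in one stage holds: the path runs in one stage.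

What remains is the product end, where the thing to check is how C1 stands toward C2 and toward C4: 96% into the stretch of the path in which the bonds change, the electronic energy at B3LYP-D3(BJ)/def2-SVP in the gas phase stands at 31.3 kcal/mol above the minimum at the reactant end of the path; C1-C2 is 1.75 Å long (bond order 0.82), C1-C4 is 2.53 Å long (0.02).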